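`C[C:6]1=[C:3](c2c(F)c(F)c(F)c(F)c2F)[CH2:9][O:8][S@:5](=O)[CH2:1]1`

The ring of atoms in which the bonds change runs from C1 through C6, C3, C9, O8 and S5 and back to C1, and the whole change is written `C[C:6]1=[C:3](c2c(F)c(F)c(F)c(F)c2F)[CH2:9][O:8][S@:5](=O)[CH2:1]1>>C[C:6]([C:3](c1c(F)c(F)c(F)c(F)c1F)=[CH2:9])=[CH2:1].O=[S:5]=[O:8]`. The step drawn here, read from left to right, is a retro-hetero-Diels-Alder loss of sulfur dioxide from a sultine to a diene.

The sultine `C[C:6]1=[C:3](c2c(F)c(F)c(F)c(F)c2F)[CH2:9][O:8][S@:5](=O)[CH2:1]1` is a six-membered ring of four carbon atoms, one oxygen atom and one sulfur atom. Going round it, C1 is a methylene group bonded to S5 and to C6; C6 is joined to C3 by the one carbon-carbon double bond of the ring; C9 is a second methylene group, bonded to C3 and to O8; and O8 closes the ring through its bond to S5. As drawn, S5 is a stereocentre, and it carries a further oxygen atom outside the ring, doubly bonded and without a label.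

The groups at the reacting atoms are two. C6 bears a methyl group, which stands next to the methylene carbon C1. C3 bears a pentafluorophenyl ring, with all five of its free ring positions taken by fluorine, and this ring stands next to the methylene carbon C9.

Two bonds break, C1-S5 and C9-O8, and each of them is a bond of the ring. No new pair of atoms becomes bonded. The drawing of the products then fixes the remaining changes: C1-C6 rises to a double bond, C3-C9 rises to a double bond, and C6-C3 drops to a single bond. On the sulfur side, O8-S5 rises to a double bond.

Two molecules leave the ring in this way. The diene `[CH2:1]=[C:6](C)[C:3](=[CH2:9])c1c(F)c(F)c(F)c(F)c1F` keeps the four carbon atoms in the chain C1, C6, C3, C9, with C1 and C9 as its methylene ends, the methyl group still on C6 and the pentafluorophenyl ring still on C3. Sulfur dioxide `O=[S:5]=[O:8]` holds S5, O8 and the unlabelled oxygen atom. At the saddle point the reacting atoms form a ring of six atoms, and the shape of this transition state is endo.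

Counted from the minimum at the reactant end of the path, the energies are electronic, at B3LYP-D3(BJ)/def2-SVP in the gas phase; how far a bond has come is measured by the share made of its change in Wiberg bond order from end to end of the path. The step has a barrier of 18.2 kcal/mol and a reaction energy of +8.0 kcal/mol. At the saddle point C1-S5 measures 2.27 Å (bond order 0.41) and C9-O8 measures 1.95 Å (bond order 0.41). The 276 steps of its class, computed alike, have a median of 55% for how far the two breaking bonds have come at the saddle point, and eight of ten lie between 53% and 57%; here it is 55% on the mean: this step lies inside that span. Cut in two at their median reaction energy, +7.3 kcal/mol, these steps part so: the less uphill half has its saddle points at a median of 54%, the other half at 56%: in this class the bonds have come less far at the saddle points of the less uphill steps; this step is of the more uphill half. Three classes, computed alike and ordered by their median reaction energies, each with that median and, behind it, the median of how far the bonds have come at its saddle points: a 1,5-electrocyclisation of a C-vinyl azomethine ylide, 104 steps: -41.0 kcal/mol, 31%; a loss of carbon dioxide from a beta-lactone ([2+2] cycloreversion to an alkene), 170 steps: -14.9 kcal/mol, 59%; this step's class, 276 steps: +7.3 kcal/mol, 55%. In this step's class the bonds have come within 2 points of the class's median in eight of ten or more of the steps: so much to allow for on a next step of the class; less far the less uphill that next step is.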